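What happens when this ketene meets this aldehyde, which bonds change, and how high is the barrier in each setting of the calculation?

Let us start by reading the groups off the drawing: `CO[CH:2]=[C:8]=O.COC(=O)OC[CH:5]=[O:1]>>COC(=O)OC[C@@H:5]1[C@@H:2](OC)[C:8](=O)[O:1]1`. In `CO[CH:2]=[C:8]=O`, C2 carries one hydrogen and a methoxy group, and it is double-bonded to C8. C8 is the middle carbon of the ketene, with a second double bond to an oxygen that bears no label. In `COC(=O)OC[CH:5]=[O:1]`, C5 is the aldehyde carbon: it carries one hydrogen, it is double-bonded to O1, and its third neighbour is a methylene group. The oxygen on that methylene belongs to a methyl carbonate, and the carbonate keeps all its bonds as drawn.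

Now pair up the atoms. C2-C5 forms, and this new bond joins the methoxy-bearing ketene carbon to the aldehyde carbon. C8-O1 forms, and this new bond joins the middle ketene carbon to the aldehyde oxygen. C2-C8 drops to a single bond. C5-O1 drops to a single bond as well. Two bonds form and none breaks.

Counting neighbours gives a useful check. C2 and C5 each have three neighbours in the reactants and four in the product, C8 goes from two neighbours to three, and O1 goes from one to two. The oxygen on C8 stays double-bonded, so C8 ends as a carbonyl carbon bonded to O1. The product as drawn is `COC(=O)OC[C@@H:5]1[C@@H:2](OC)[C:8](=O)[O:1]1`. Its ring has four atoms, three carbons and one oxygen, and the compound is a beta-lactone. The methoxy group and the carbonate side chain each stand on a ring carbon.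

So how high is the pass between the two partners and this ring?

Energies are electronic, at B3LYP-D3(BJ)/def2-SVP; the barrier is counted from the complex of the two partners; each number in a solvent rests on single points at the gas-phase geometries and is set against the gas phase; 0.5 kcal/mol or less counts as about the same. The calculation gives this step a barrier of 14.6 kcal/mol in the gas phase. With the conductor-like model, acetonitrile raises the barrier by 0.7 kcal/mol; toluene raises it by 0.4 kcal/mol: the second counts as about the same as in the gas phase. With SMD, acetonitrile raises the barrier by 0.6 kcal/mol; toluene raises it by 0.2 kcal/mol: the second counts as about the same as in the gas phase. Which of the two continuum models is used, the conductor-like one or SMD, moves the barrier by no more than 0.5 kcal/mol for either solvent. The charges are IAO charges. The labelled atoms are C2, the methoxy-bearing ketene carbon; C8, the middle ketene carbon; C5, the aldehyde carbon; and O1, the aldehyde oxygen: C2-C5 and C8-O1 form, and C2-C8 and C5-O1 each drop to a single bond. Signs aside, the labelled atoms bear about as much charge at the transition state as at the reactant end of the path. In every 100 steps computed alike whose labelled atoms bear about as much charge, signs aside, at the transition state, acetonitrile in the conductor-like model lowers the barrier in 51, raises it in 16 and leaves it about the same in 33: this step belongs to the 16 with the higher barrier; in SMD acetonitrile raises this step's barrier.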